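`O[C:1]1(O)[C:6](=[O:8])[CH2:3]1`

Two ring bonds have to go: C1-C6 breaks and C3-C6 breaks. Both are bonds of the carbonyl carbon C6, so this atom leaves the ring with its oxygen O8 and nothing else. The reactant `O[C:1]1(O)[C:6](=[O:8])[CH2:3]1` is a cyclopropanone whose ring carbon C1 carries two hydroxyl groups, while C3 is a methylene group. Once C6 is cut free, C1 and C3 remain joined, and C1-C3 rises to a double bond, while C6-O8 rises to a triple bond. The products are carbon monoxide, `[O+:8]#[C-:6]`, and the dihydroxy alkene `O[C:1](O)=[CH2:3]`. At the saddle point the reacting atoms form a ring of three atoms, C1, C3 and C6.

The saddle point and the minima on both sides of it were optimised at B3LYP-D3(BJ)/def2-SVP; every other level is a single point on those structures. How high is the barrier for pushing carbon monoxide out of the ring, and how does the number differ when another level evaluates the same structures? As a convention, barriers are counted from the minimum at the reactant end of the path; unless something else is named they are given in electronic energy, in the gas phase, at B3LYP-D3(BJ)/def2-SVP. For the extrusion the optimisation level yields a 27.6 kcal/mol barrier in electronic energy above the minimum at the reactant end of the path at B3LYP-D3(BJ)/def2-SVP in the gas phase. The products' side of the path is described by a reaction energy in electronic energy between the minima at the two ends of the path at B3LYP-D3(BJ)/def2-SVP in the gas phase that comes to -24.9 kcal/mol.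

What does the dispersion term contribute? With that term left out, the calculation finds a 27.9 kcal/mol barrier in electronic energy above the minimum at the reactant end of the path at B3LYP/def2-SVP//B3LYP-D3(BJ)/def2-SVP in the gas phase. Stated as a shift, at B3LYP-D3(BJ)/def2-SVP, in electronic energy, the D3(BJ) dispersion term moves the barrier, counted from the minimum at the reactant end of the path, by 0.4 kcal/mol, which counts as about the same.

Next come the two levels with the triple-zeta basis set. The single point with the Minnesota functional has a 29.8 kcal/mol barrier in electronic energy above the minimum at the reactant end of the path at M06-2X/def2-TZVP//B3LYP-D3(BJ)/def2-SVP in the gas phase. Against the geometry's own level, going from B3LYP-D3(BJ)/def2-SVP to M06-2X/def2-TZVP//B3LYP-D3(BJ)/def2-SVP, in electronic energy in the gas phase, raises the barrier, counted from the minimum at the reactant end of the path, by 2.3 kcal/mol. Its companion quantity is a reaction energy in electronic energy between the minima at the two ends of the path at M06-2X/def2-TZVP//B3LYP-D3(BJ)/def2-SVP in the gas phase that comes to -28.4 kcal/mol.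

The remaining single point returns a 29.2 kcal/mol barrier in electronic energy above the minimum at the reactant end of the path at ωB97M-V/def2-TZVP//B3LYP-D3(BJ)/def2-SVP in the gas phase. Here it is accompanied by a reaction energy in electronic energy between the minima at the two ends of the path at ωB97M-V/def2-TZVP//B3LYP-D3(BJ)/def2-SVP in the gas phase that comes to -29.0 kcal/mol. Set beside the geometry's own level, going from B3LYP-D3(BJ)/def2-SVP to ωB97M-V/def2-TZVP//B3LYP-D3(BJ)/def2-SVP, in electronic energy in the gas phase, raises the barrier, counted from the minimum at the reactant end of the path, by 1.6 kcal/mol.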